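Start with the frontier orbitals of the two molecules in this reaction: `COC(=O)C[N+:6](=[CH2:2])[O-:8].C1COC([C:1]#[N:3])O1>>COC(=O)C[N:6]1[CH2:2][N:3]=[C:1](C2OCCO2)[O:8]1`. Here partner A is `[CH2:2]=[N+:6]([O-:8])CC(=O)OC`, which bears C2, N6 and O8, and partner B is `[N:3]#[C:1]C1OCCO1`, which bears C1 and N3. The calculation places the HOMO of partner A at -6.1 eV at B3LYP-D3(BJ)/def2-SVP and the LUMO of partner A at -0.7 eV at B3LYP-D3(BJ)/def2-SVP. Beside them stand the HOMO of partner B at -8.1 eV at B3LYP-D3(BJ)/def2-SVP and the LUMO of partner B at 0.2 eV at B3LYP-D3(BJ)/def2-SVP. Which filled orbital lies closer to which empty one? The gap from the HOMO of partner B to the LUMO of partner A at B3LYP-D3(BJ)/def2-SVP, 7.4 eV, is larger than the gap from the HOMO of partner A to the LUMO of partner B at B3LYP-D3(BJ)/def2-SVP, 6.3 eV.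

The step drawn here, read from left to right, is a 1,3-dipolar cycloaddition of a nitrone to a cyano group.

Now read the drawing with me. In partner A, N6 carries a positive formal charge, has a double bond to the methylene carbon C2 and a single bond to O8, which carries the negative formal charge. N6 also bears a methylene carbon, and the ester group is attached to that carbon. You will see that this group stays outside the new ring. In partner B, the cyano group has C1 at its inner end, and C1 is attached to a carbon of a five-membered ring holding two oxygen atoms.

What has to happen? Two bonds form: C2-N3 and O8-C1. C2-N6 drops to a single bond, and N3-C1 drops to a double bond. The product ring holds five atoms: N6, C2, N3, C1 and O8.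

So what are the open questions? How long are the new bonds at the saddle point, how far have they come, and which partner gives electrons?

Take the lengths. The optimised structure has C2-N3 at 2.11 Å and O8-C1 at 1.86 Å at the transition state. For comparison, take C2-N3 measuring 1.46 Å at the product end of the path and O8-C1 measuring 1.36 Å.

How far have the bonds come? The bond orders are of Wiberg's kind, in the IAO basis and the charges are IAO charges, at B3LYP-D3(BJ)/def2-SVP. On this count, the bond order of O8-C1 at the transition state, 0.44, is larger than that of C2-N3, 0.36. The two forming bonds have made 38% of their change in bond order on average at the transition state. Where, then, does the saddle point lie between the two ends? The saddle point is early. And how many stages does the path have? The path has a single stage.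

Which way does charge go? Partner A has given up 0.11 e of charge at the transition state, and partner B has taken up 0.11 e of charge at the transition state.

Now for energies. Unless something else is named, barriers are counted from the complex of the two partners and given in electronic energy with zero-point energy, in the gas phase, at ωB97M-V/def2-TZVP//B3LYP-D3(BJ)/def2-SVP. What does it cost to bend each partner into shape? The electronic distortion energy of partner B at B3LYP-D3(BJ)/def2-SVP in the gas phase, 8.5 kcal/mol, is smaller than that of partner A, 18.9 kcal/mol. How does that cost stand against the attraction of the partners? The 18.9 kcal/mol of electronic energy to distort partner A, the 8.5 kcal/mol of electronic energy to distort partner B and the electronic interaction energy of -24.7 kcal/mol between them add up to the barrier of 2.7 kcal/mol in electronic energy above the separated molecules at B3LYP-D3(BJ)/def2-SVP in the gas phase.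

How high is the climb from the complex? The calculation puts it at a 17.0 kcal/mol barrier in electronic energy with zero-point energy above the complex of the two partners at ωB97M-V/def2-TZVP//B3LYP-D3(BJ)/def2-SVP in the gas phase. And where does the step end? At the product, the path closes with a -21.8 kcal/mol reaction energy in electronic energy with zero-point energy between the minima at the two ends of the path at ωB97M-V/def2-TZVP//B3LYP-D3(BJ)/def2-SVP in the gas phase.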